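Which groups sit on the reacting atoms? In the six-membered ring of `c1ccc(-[c:2]2nc[cH:1][n:3][n:9]2)cc1`, C2 carries a phenyl group and C1 a hydrogen; N3 and N9 are two adjacent ring nitrogens, with N9 bonded to C2 and N3 bonded to C1. In `Br[C:7]#[CH:6]`, C7 carries bromine and C6 a hydrogen, and a triple bond joins these two carbons. The step as drawn is `c1ccc(-[c:2]2nc[cH:1][n:3][n:9]2)cc1.Br[C:7]#[CH:6]>>Br[c:7]1[cH:1]cn[c:2](-c2ccccc2)[cH:6]1.[N:3]#[N:9]`.

As drawn, from left to right, this step is a Diels-Alder reaction of a triazine or pyridazine with an alkyne in which dinitrogen leaves in the same kinetic step. From the saddle point the path followed at this level leads down to the aromatic ring and dinitrogen and passes the bicyclic adduct's geometry without stopping at a minimum.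

What stands on each side? The left side holds two separate molecules, a triazine bearing a phenyl group and bromoethyne. The right side holds `Brc1ccnc(-c2ccccc2)c1`, a pyridine with bromine and a phenyl group on its ring, and `N#N`, dinitrogen.

Which bonds are new on the product side? C2-C6 forms and C1-C7 forms. Both alkyne carbons are ring atoms on the right side, where C6-C7 is a bond of the pyridine ring.

Which bonds are gone? C2-N9 breaks and N3-C1 breaks. N3 and N9 remain joined to each other as the two atoms of dinitrogen, with a triple bond between them.

Where do the groups stand in the new ring? In the pyridine, C6 with its hydrogen stands between C2, which bears the phenyl group, and C7, which bears the bromine.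

Both reaction energies are differences between the separate, relaxed molecules of the two sides, product side less reactant side; throughout this class two molecules become two others; the level is B3LYP-D3(BJ)/def2-SVP in the gas phase, for geometries and harmonic frequencies too. The electronic reaction energy of this step, -103.5 kcal/mol, becomes -102.9 kcal/mol with zero-point energy: the correction amounts to +0.6 kcal/mol. The correction is a change in zero-point energy, the energy that every vibration keeps even at absolute zero: the product side's less the reactant side's. For the 2,071 computed steps of whatever class in which two molecules become two others, the largest with 23 non-hydrogen atoms, around a median of +1.2 kcal/mol, four in five of the corrections lie from -0.2 kcal/mol to +1.8 kcal/mol; for a step whose class is not counted, that gives: electronic reaction energy plus 1.2 kcal/mol, margin 1.4 kcal/mol. A step run backwards has the opposite correction, though, so that estimate holds only for steps like those counted. +1.0 kcal/mol is the median correction of 156 counted steps of this one class; four in five of them lie from +0.6 kcal/mol to +1.4 kcal/mol; this step lies at the lower end of that range. For a further step of the class: add 1.0 kcal/mol to its electronic reaction energy to obtain the one with zero-point energy; margin 0.4 kcal/mol (how far that range reaches from its median); such a margin covers the correction alone and says nothing of how accurate either reaction energy is. For this step the coarser estimate is -102.3 kcal/mol, the computed value -102.9 kcal/mol: 0.6 kcal/mol away, inside the coarser rule's margin of 1.4 kcal/mol. By the class's median, -103.5 kcal/mol plus 1.0 kcal/mol, the estimate for this step is -102.5 kcal/mol: a gap of 0.4 kcal/mol to the computed -102.9 kcal/mol, inside the class's margin of 0.4 kcal/mol; here the class's rule comes nearer.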